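The bonds to be made and broken in this step carry the atom labels of `CC(C)(C)[C:8](=[O:5])[N-:6][N+:9]#[C:1]c1cccc(Cl)c1>>CC(C)(C)[c:8]1[o:5][c:1](-c2cccc(Cl)c2)[n:9][n:6]1`. The step drawn here, read from left to right, is a ring closure of an N-acyl nitrile imine to a 1,3,4-oxadiazole. One new bond forms on the product side, C1-O5, and the drawing shows no bond that breaks outright. The other changes are changes of drawn bond type. In the Kekulé form of the product, C8-O5 drops to a single bond and N6-C8 rises to a double bond, while C1-N9, a triple bond in the reactant, is a double bond.

The reactant is an open chain that is neutral overall and carries two formal charges, the negative one on N6 and the positive one on N9. C8 is a carbonyl carbon, double-bonded to O5, and it also bears a tert-butyl group and N6. N6 is joined to N9, and N9 is triply bonded to C1, which bears a meta-chlorophenyl group. O5 and C1 stand at the two ends of the stretch O5, C8, N6, N9, C1, and the new bond joins those ends.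

On the product side, O5 has two neighbours, C1 and C8, and these are the two ring carbons that bear the tert-butyl and meta-chlorophenyl groups. C1 has three neighbours in the product: O5, N9 and the aryl carbon. The formal charges of the reactant are gone from the drawing, and the product is a neutral molecule. It holds two rings, the oxadiazole ring of five atoms and the benzene ring of six.

All energies are electronic energies in the gas phase; reaction energies are differences between the reactant and the product, each at its lowest located minimum; one set of geometries, optimised at B3LYP-D3(BJ)/def2-SVP, serves both levels. For this step the calculation gives a reaction energy of -32.4 kcal/mol at B3LYP/def2-SVP and of -33.3 kcal/mol at B3LYP-D3(BJ)/def2-SVP, a shift of -0.9 kcal/mol. Among the 134 steps counted for this class, the same change of level shifts the reaction energy by -0.9 kcal/mol in the median, by -1.0 kcal/mol to -0.5 kcal/mol in eight of ten; this step, not one of those counted, lies inside that span. For a further step of this class, the reaction energy at B3LYP-D3(BJ)/def2-SVP is estimated as the one at B3LYP/def2-SVP less 0.9 kcal/mol, allowing 0.4 kcal/mol (how far that span reaches from its median); it is the shift's spread that the margin measures: how near either level comes to the true value is another matter. Worked on this step, -32.4 kcal/mol less 0.9 kcal/mol makes -33.3 kcal/mol: the value at B3LYP-D3(BJ)/def2-SVP, to the tenth; if the 0.9 kcal/mol is left out, the gap comes to 0.9 kcal/mol. B3LYP-D3(BJ)/def2-SVP puts this step's reaction energy too high: on the same geometries ωB97M-V/def2-TZVP gives -43.2 kcal/mol.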